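Which way round does `C=C[C:7]#[N+:5][O-:8]` add to `CO/[CH:6]=[CH:1]/C#N`, how high is the barrier of each orientation, and which charge goes with the barrier?

Both paths begin with the same two molecules and end in a five-membered ring built from C7, N5, O8 and the two alkene carbons C1 and C6. In `C=C[C:7]#[N+:5][O-:8]`, C7 carries the vinyl group and is triply bonded to N5, and N5 is bonded to O8; formally N5 is positive and O8 is negative. In `CO/[CH:6]=[CH:1]/C#N`, C6 carries the methoxy group, C1 carries the cyano group, and a double bond joins the two. Whichever way the partners meet, two new bonds form, one from C7 and one from O8, each to an alkene carbon. On both paths the triple bond C7-N5 drops to a double bond and C6-C1 drops to a single bond. On either path the reacting atoms form a ring of five atoms at the transition state.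

The paths part at one point only: which alkene carbon goes to which end of the triple-bonded unit. On the cyano-bearing carbon at oxygen path, C7-C6 and O8-C1 form, giving `C=C[C:7]1=[N:5][O:8][C@@H:1](C#N)[C@@H:6]1OC`, with the cyano group on the ring carbon beside O8 and the methoxy group on the ring carbon beside C7. On the cyano-bearing carbon at carbon path, C7-C1 and O8-C6 form, giving `C=C[C:7]1=[N:5][O:8][C@@H:6](OC)[C@@H:1]1C#N`, with the methoxy group beside O8 and the cyano group beside C7.

For what follows, by bond order is meant the Wiberg bond order in the IAO basis, by charge the IAO charge, at B3LYP-D3(BJ)/def2-SVP. Three questions stand open. How far have the new bonds come at each transition state? How high is each barrier? Which atoms differ in charge between the two transition states?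

The optimised structures answer the question of distance. One saddle point shows 2.06 Å for C7-C6 and 2.30 Å for O8-C1 at the transition state of the cyano-bearing carbon at oxygen path. Which of its two new bonds has come further? At the transition state of the cyano-bearing carbon at oxygen path, O8-C1 is less advanced than C7-C6. The other saddle point shows 2.21 Å for C7-C1 and 2.31 Å for O8-C6 at the transition state of the cyano-bearing carbon at carbon path. The transition state is early in both paths.

With the geometries in hand, the question turns to the heights of the two saddle points. For the heights, the level is ωB97M-V/def2-TZVP//B3LYP-D3(BJ)/def2-SVP in the gas phase and the energies are given in electronic energy, unless something else is named; a barrier is counted from the separated molecules. Set side by side, going from the cyano-bearing carbon at oxygen path to the cyano-bearing carbon at carbon path lowers the barrier in electronic energy above the separated molecules at ωB97M-V/def2-TZVP//B3LYP-D3(BJ)/def2-SVP in the gas phase by 6.8 kcal/mol, from 19.0 kcal/mol to 12.2 kcal/mol. The cyano-bearing carbon at carbon path is favoured over the cyano-bearing carbon at oxygen path, of the paths computed. The energies from the optimisation itself give a second view of the same two saddle points. The barrier in electronic energy above the separated molecules at B3LYP-D3(BJ)/def2-SVP in the gas phase on the cyano-bearing carbon at oxygen path, 13.5 kcal/mol, is higher than that on the cyano-bearing carbon at carbon path, 8.1 kcal/mol. Now the two sides of each reaction. The reaction energy in electronic energy between the separate, relaxed molecules of the two sides at ωB97M-V/def2-TZVP//B3LYP-D3(BJ)/def2-SVP in the gas phase on the cyano-bearing carbon at oxygen path, -37.8 kcal/mol, is higher than that on the cyano-bearing carbon at carbon path, -47.5 kcal/mol.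

What remains is the charge, atom by atom, at the saddle points. The alkene carbons come in view again, each path bringing one of them to C7 and the other to O8. Where C6 meets C7 and C1 meets O8, the structure carries a charge of 0.08 e on C6 at the transition state of the cyano-bearing carbon at oxygen path and a charge of -0.21 e on C1. Where C1 meets C7 and C6 meets O8, the structure carries a charge of -0.26 e on C1 at the transition state of the cyano-bearing carbon at carbon path and a charge of 0.14 e on C6. The two ends of `C=C[C:7]#[N+:5][O-:8]` that take part in the new bonds come next, C7 and then O8. The charge on C7 at the transition state of the cyano-bearing carbon at carbon path, 0.06 e, is more positive than that at the transition state of the cyano-bearing carbon at oxygen path, 0.03 e. The charge on O8 at the transition state of the cyano-bearing carbon at oxygen path, -0.28 e, is more positive than that at the transition state of the cyano-bearing carbon at carbon path, -0.35 e. Does the barrier go along with the charge on O8 at the transition state? In this pair the lower barrier in electronic energy above the separated molecules at ωB97M-V/def2-TZVP//B3LYP-D3(BJ)/def2-SVP in the gas phase goes with the more negative charge on O8 at the transition state.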